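Which bonds are made and broken, by their labels, in `C[C:1](C)=[S+:7][O-:9].C[C:2]#[C:3]c1ccc(F)cc1>>C[C:1]1(C)[S:7][O:9][C:2](C)=[C:3]1c1ccc(F)cc1`? C1-C3 and O9-C2 form, and those are the two new bonds. As drawn, from left to right, this step is a 1,3-dipolar cycloaddition of a sulfine (a thiocarbonyl oxide) to an alkyne. Does any pair of atoms come apart? None does in the drawing. What is the molecule on the left? It is a sulfine whose carbon, C1, carries two methyl groups and a double bond to S7. S7 bears the formal positive charge and a single bond to O9, and O9 bears the formal negative charge. What is its partner? It is an alkyne: C2 carries a methyl group, C3 carries a phenyl ring with a fluorine para to the alkyne, and C2 and C3 share a triple bond. Which end goes to which? C1 joins C3, the carbon with the aryl ring, and O9 joins C2, the carbon with the methyl group. You also have two bonds whose drawn order changes: C1-S7 drops to a single bond, and C3-C2 is drawn triple on the left and double on the right. The product is neutral as drawn, with no formal charge on S7 or O9. Its ring has five atoms, C1, S7, O9, C2 and C3, and its one double bond lies between C2 and C3. A solvent model enters by single points alone, on the geometries optimised in the gas phase; every barrier is taken from the separated molecules; every barrier here is an electronic energy at B3LYP-D3(BJ)/def2-SVP. This step's barrier is 13.1 kcal/mol in the gas phase and 17.3 kcal/mol in a conductor-like polarizable continuum model of acetonitrile, and the shift is +4.2 kcal/mol. Across the 695 steps counted in this class, the median of the shifts is +3.1 kcal/mol, and +1.5 kcal/mol to +4.2 kcal/mol is the span of eight in ten; this step is one of the counted; it lies at the upper edge of that span. For a further step that belongs to this class, to get the barrier in the conductor-like model of acetonitrile, add 3.1 kcal/mol to the one in the gas phase; the margin that goes with the estimate is 1.6 kcal/mol (so far does the span reach from its median); no error of a continuum model is in that margin, only the spread of the shift; more than half of the median shift is margin here (1.6 kcal/mol of 3.1 kcal/mol): the direction carries to a further step, the size much less so. With this step's own numbers the rule reads 13.1 kcal/mol plus 3.1 kcal/mol, or 16.2 kcal/mol, while the conductor-like model of acetonitrile gives 17.3 kcal/mol, so that 1.1 kcal/mol lies between the two, inside the margin; the barrier in the gas phase, left as it is, lies 4.2 kcal/mol from the value computed in the conductor-like model of acetonitrile. The def2-SVP basis is too small for the bonds of oxidised sulfur. With the geometries unchanged, a better level, ωB97M-V/def2-TZVP, gives this step a gas-phase barrier of 23.3 kcal/mol.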